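Take only what is drawn: `c1cc(nc2nc(C(F)(F)F)c[c:5]([Cl:1])c12)N.c1cccc[c:6]1[O-:4]>>[c:6]1(ccccc1)[O:4][c:5]1c2ccc(nc2nc(c1)C(F)(F)F)N.[Cl-:1]`. The forecaster thought at once of where the charge would go: negative charge building up in the ring could flow onto a ring nitrogen and into the second ring. What happens here is an attack by an anion at an aromatic carbon that bears a halogen. In the substrate C5 bears Cl1, and the phenoxide carries its charge on O4. In the product C5-O4 is a new bond and C5-Cl1 is lost.

The forecaster reasoned that the trifluoromethyl group would help the accepting nitrogen by induction, and it reasoned that the amino group would partly offset this help. What has to be known about such a step? Three things, at the least: two lengths and one height.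

The forecaster pictured C5-O4 at the saddle as largely formed but clearly longer than in the product. It expected C5-Cl1 to be stretched, since the ring should carry much of the charge there. For the height, the forecaster argued that the attraction of the ion for the molecule would give the barrier no credit. It expected the disturbed ring and the spread charge of the phenoxide to cost energy, and it expected the electron-poor ring to help.

Each of those claims needs a number behind it. Both geometries and energies come from a neural network potential, OrbMol v2. Throughout, numbers mean gas-phase free energy (298 K, 1 atm, Grimme's treatment of low modes), counted from the complex of both partners. Wiberg bond orders and charges are those of GFN2-xTB.

How far apart do O4 and C5 stand? The calculation places C5-O4 at 1.35 Å at the path's product end and C5-O4 at 1.91 Å at the saddle. The forecast of 1.87 Å for C5-O4 turned out 0.04 Å too short. How much of a bond is that? The optimised structure carries a bond order of 0.39 for C5-O4.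

What of the bond to chlorine? Here the computed geometries have C5-Cl1 at 1.73 Å at the path's start and C5-Cl1 at 1.77 Å in the transition state. The guess of 2.02 Å for C5-Cl1 proved 0.25 Å too long. The saddle point carries a bond order of 0.92 for C5-Cl1.

Has charge moved between the two reactants at that point? The substrate has taken up electron density at the saddle point, and the phenoxide has given up electron density at the transition state.

That leaves the energies. The overall change comes to a -21.3 kcal/mol reaction energy, from one end of the path to the other, with the products still together as one complex. The remaining question is the climb itself, and the computation yields an 8.7 kcal/mol barrier. The blind forecast of 15.0 kcal/mol for the barrier lay 6.3 kcal/mol too high. The barrier counts from one arrangement and conformer of the partners, and a lower one is not ruled out. The potential aims to copy ωB97M-V in def2-TZVPD. A fit to DFT on related steps lowered the energy of the saddle point by three tenths of a kcal/mol.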